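`[CH2:8]1[CH:1]([C:3](F)(F)F)[CH2:2][CH2:4][N:5]([C:6](=O)[c:7]2c3c(cc(c(c3)OC)OC)c(n(c2)-c2cccc(c2)N(C)C)=O)[CH2:9]1`

The part that moves is the saturated ring C4-C2-C1-C8-C9-N5 in this molecule: `[CH2:8]1[CH:1]([C:3](F)(F)F)[CH2:2][CH2:4][N:5]([C:6](=O)[c:7]2c3c(cc(c(c3)OC)OC)c(n(c2)-c2cccc(c2)N(C)C)=O)[CH2:9]1`. C4 and C9 flank the ring nitrogen N5, and C1 sits across the ring from it. C1 carries a trifluoromethyl group through C3. N5 is bonded to the carbonyl carbon C6, and C6 is bonded to C7 of a fused isoquinolone core. That core carries methoxy groups on its benzene ring, and its ring nitrogen bears a phenyl ring with a dimethylamino group. The motion is a piperidine ring leaving its chair. The drawing leaves the real questions open: where does C3 stand on C1 at the start, and what shape does the ring reach at the end of the step? The neural network potential OrbMol v2 yielded energies and geometries. Those answers come first: C3 on C1 is equatorial in the starting chair, and the ring begins as a chair and ends as a twist-boat. How much does the ring pucker along the way? The total pucker of the ring is 0.56 Å in the chair, 0.55 Å at the saddle point and 0.75 Å in the twist-boat. The potential mimics ωB97M-V in def2-TZVPD. Does the carbonyl link at N5 stay flat while the ring moves? At the saddle point the departure from flat about C6-N5 comes to about 5°. Barriers start from the first minimum, as gas-phase electronic energy. On that scale, the path out of the chair crosses a saddle point 10.6 kcal/mol above the start. The path was traced from one starting conformer. The step ends 4.0 kcal/mol above its start, and the twist-boat faces a barrier of 6.6 kcal/mol for the way back. The step stops before the other chair, which was not computed.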